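Let us begin with what the forecaster could see: the structures, the list of bonds that change, the level and the medium. It could see no number from the calculation, neither an energy nor a distance. So let us put the same things on the board and read them slowly.

The reaction as drawn is `CCOC(=O)C[CH2:6][C:4](=O)[N:5]=[N+:2]=[N-:9]>>CCOC(=O)C[CH2:6][N:5]=[C:4]=O.[N:2]#[N:9]`.

As drawn, from left to right, this step is a Curtius rearrangement.

On the left we have an ethyl ester at one end of the chain. Its carbonyl carbon is joined to a methylene carbon, and that one is joined to the methylene carbon C6. C6 is bonded to C4, which carries a carbonyl oxygen and the nitrogen N5. From N5 the chain goes on through N2 to N9. On the right, C6 sits on N5, and N5 sits on C4, with C4 still bearing its oxygen. N2 and N9 have left as dinitrogen. Reading the two sides against each other, C6-N5 forms, while C6-C4 and N5-N2 break. C4-N5 rises to a double bond, and N2-N9 to a triple bond. The ester end of the molecule stands unchanged on both sides.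

The forecaster pictured one concerted motion in which dinitrogen would leave as C6 slides from C4 onto N5. It reasoned that C6 should migrate as a plain primary alkyl carbon, since the ester group should sit too remote to act on C6. It thought the carbonyl oxygen should help carry the positive character developing at C4 as C6-C4 loosens. It would then put one figure on the barrier, drawn from the general run of such gas-phase rearrangements. The forecaster argued that the departure of dinitrogen would be the driving event. So N5-N2 should already be much stretched at the saddle point, and C6-N5 should still be long. C6-C4 was expected to be only partly broken. The forecaster concluded that advanced nitrogen loss with a lagging migration would make the transition state central.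

Now we turn to the calculation, and to the question of how high the climb is. To answer that we fix our terms: the level is ωB97M-V/def2-TZVP//B3LYP-D3(BJ)/def2-SVP in the gas phase and the energies are given in electronic energy, unless something else is named; a barrier is counted from the minimum at the reactant end of the path. The climb comes out as a barrier of 29.4 kcal/mol in electronic energy above the minimum at the reactant end of the path at ωB97M-V/def2-TZVP//B3LYP-D3(BJ)/def2-SVP in the gas phase. The blind forecast of 28.0 kcal/mol for the barrier in electronic energy above the minimum at the reactant end of the path at ωB97M-V/def2-TZVP//B3LYP-D3(BJ)/def2-SVP in the gas phase came out 1.4 kcal/mol too low, which counts as a hit. For the whole step, we have a reaction energy of -53.3 kcal/mol in electronic energy between the minima at the two ends of the path at ωB97M-V/def2-TZVP//B3LYP-D3(BJ)/def2-SVP in the gas phase.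

Let us go back to the saddle point and take the distances one at a time. We take up N5-N2, a bond that breaks. Its stretch runs from an N5-N2 distance of 1.24 Å at the reactant end of the path to an N5-N2 distance of 1.83 Å at the transition state. The forecast of 1.72 Å for N5-N2 came out 0.11 Å too short, which counts as a hit.

C6-N5 is the bond that forms. The optimised structures have a C6-N5 distance of 1.44 Å at the product end of the path, set against a C6-N5 distance of 2.18 Å at the transition state. The forecast of 2.05 Å for C6-N5 came out 0.13 Å too short, which counts as a hit.

For C6-C4 we have a C6-C4 distance of 1.51 Å at the reactant end of the path and a C6-C4 distance of 1.60 Å at the transition state.

Then there is the motion at the top of the climb. The saddle point has a single imaginary frequency of 518i cm-1. Of the stretching of the three forming and breaking bonds in the imaginary mode, N5-N2 makes up 74%, and of the stretching of the three forming and breaking bonds in the imaginary mode, C6-N5 makes up 21%. For the third bond, of the stretching of the three forming and breaking bonds in the imaginary mode, C6-C4 makes up 5%.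

For the look of the saddle point we change our measure from distances to electrons: bond orders are Wiberg bond orders in the IAO basis and charges are IAO charges, at B3LYP-D3(BJ)/def2-SVP. The optimised saddle point has an N5-N2 bond order of 0.45 at the transition state, a C6-N5 bond order of 0.17 and a C6-C4 bond order of 0.77. Beside these stand a C4-N5 bond order of 1.47 and an N2-N9 bond order of 2.89.

The charges on the two nitrogens belong on the board as well. On N2 we find a charge of 0.36 e on N2 at the reactant end of the path, set against a charge of 0.13 e on N2 at the transition state. On N5 we find a charge of -0.32 e on N5 at the reactant end of the path, set against a charge of -0.24 e on N5 at the transition state.

Now let us ask how far each bond has come between the two ends of the path. N5-N2 has made 69% of its change in bond order. C6-N5 has made 16% of its change in bond order. C6-C4 has made 21% of its change in bond order. On average the three forming and breaking bonds stand at 35% of their change in bond order. The blind forecast that the transition state would be central does not hold: the saddle point is early.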